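`CC(=O)[CH:7]=[N+:6]=[N-:5].C[C:8](C1CCC1)=[CH2:1]`

Let us start with what sits where. On one side C7 carries a hydrogen and an acetyl group and is bonded to N6, with N5 at the end of that chain. On the other side C8 carries a methyl group and a cyclobutane ring and is double-bonded to C1, a methylene end. We write the step out on the board: `CC(=O)[CH:7]=[N+:6]=[N-:5].C[C:8](C1CCC1)=[CH2:1]>>CC(=O)[C@@H:7]1[N:6]=[N:5][C@@:8](C)(C2CCC2)[CH2:1]1`

The step drawn here, read from left to right, is a 1,3-dipolar cycloaddition of a diazo compound to an alkene.

From the drawing, two bonds form: C7-C1 closes at the methylene end, and N5-C8 closes at the carbon with the methyl group and the cyclobutane ring. C7-N6 drops to a single bond, and C1-C8 drops to a single bond. The product holds a ring of five atoms: C7, N6, N5, C8 and C1.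

The saddle point and the minima on both sides are optimised at B3LYP-D3(BJ)/def2-SVP in the gas phase, and every other level here is a single point on those geometries. At that saddle point the reacting atoms form a ring of five atoms, and the carbonyl group on C7 is s-trans, with its oxygen on the side of its bond to C7 away from the double bond C7-N6.

How high is the barrier at the level of the geometry? What do the other levels give on these same structures, and how far does each number lie from the one we start with?

For the energies, what follows is electronic energy at B3LYP-D3(BJ)/def2-SVP in the gas phase, with each barrier counted from the separated molecules, wherever nothing else is named. The calculation finds a barrier that comes to 15.4 kcal/mol above the separated molecules, in electronic energy at B3LYP-D3(BJ)/def2-SVP in the gas phase. The single point with the dispersion term left out gives a barrier that comes to 24.4 kcal/mol above the separated molecules, in electronic energy at B3LYP/def2-SVP//B3LYP-D3(BJ)/def2-SVP in the gas phase. With the basis set changed, the board carries a barrier that comes to 14.1 kcal/mol above the separated molecules, in electronic energy at B3LYP-D3(BJ)/6-31G(d)//B3LYP-D3(BJ)/def2-SVP in the gas phase. Next we write down a barrier that comes to 21.7 kcal/mol above the separated molecules, in electronic energy at M06-2X/def2-TZVP//B3LYP-D3(BJ)/def2-SVP in the gas phase. Then comes a barrier that comes to 19.2 kcal/mol above the separated molecules, in electronic energy at ωB97X-D/6-311+G(d,p)//B3LYP-D3(BJ)/def2-SVP in the gas phase. The closing line for the barrier is a barrier that comes to 21.8 kcal/mol above the separated molecules, in electronic energy at ωB97X-D/def2-TZVP//B3LYP-D3(BJ)/def2-SVP in the gas phase.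

Now the far end of the path: what does the whole step come to at each level, in the same order? The step starts with a reaction energy of -29.7 kcal/mol between the separate, relaxed molecules of the two sides, in electronic energy at B3LYP-D3(BJ)/def2-SVP in the gas phase. Leaving out the dispersion term, we have a reaction energy of -21.7 kcal/mol between the separate, relaxed molecules of the two sides, in electronic energy at B3LYP/def2-SVP//B3LYP-D3(BJ)/def2-SVP in the gas phase. The next line holds a reaction energy of -32.3 kcal/mol between the separate, relaxed molecules of the two sides, in electronic energy at B3LYP-D3(BJ)/6-31G(d)//B3LYP-D3(BJ)/def2-SVP in the gas phase. Below it we write a reaction energy of -30.5 kcal/mol between the separate, relaxed molecules of the two sides, in electronic energy at M06-2X/def2-TZVP//B3LYP-D3(BJ)/def2-SVP in the gas phase. Then comes a reaction energy of -35.0 kcal/mol between the separate, relaxed molecules of the two sides, in electronic energy at ωB97X-D/6-311+G(d,p)//B3LYP-D3(BJ)/def2-SVP in the gas phase. The column closes with a reaction energy of -31.7 kcal/mol between the separate, relaxed molecules of the two sides, in electronic energy at ωB97X-D/def2-TZVP//B3LYP-D3(BJ)/def2-SVP in the gas phase.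

Back to the barriers, and how far does each level lie from the geometry's own? On the dispersion term, at B3LYP-D3(BJ)/def2-SVP, in electronic energy, the D3(BJ) dispersion term lowers the barrier, counted from the separated molecules, by 9.0 kcal/mol. On the basis set, going from B3LYP-D3(BJ)/def2-SVP to B3LYP-D3(BJ)/6-31G(d)//B3LYP-D3(BJ)/def2-SVP, in electronic energy in the gas phase, lowers the barrier, counted from the separated molecules, by 1.3 kcal/mol. On the next line of the board, going from B3LYP-D3(BJ)/def2-SVP to M06-2X/def2-TZVP//B3LYP-D3(BJ)/def2-SVP, in electronic energy in the gas phase, raises the barrier, counted from the separated molecules, by 6.3 kcal/mol. Then, going from B3LYP-D3(BJ)/def2-SVP to ωB97X-D/6-311+G(d,p)//B3LYP-D3(BJ)/def2-SVP, in electronic energy in the gas phase, raises the barrier, counted from the separated molecules, by 3.8 kcal/mol. And on the closing line, going from B3LYP-D3(BJ)/def2-SVP to ωB97X-D/def2-TZVP//B3LYP-D3(BJ)/def2-SVP, in electronic energy in the gas phase, raises the barrier, counted from the separated molecules, by 6.4 kcal/mol.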